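`CC(C)/[CH:1]=[S+:4]/[O-:8].c1cc(C[C:7]#[CH:6])co1`

The ring of atoms in which the bonds change has five members, C1, S4, O8, C7 and C6, and it is assembled from the two molecules of `CC(C)/[CH:1]=[S+:4]/[O-:8].c1cc(C[C:7]#[CH:6])co1>>CC(C)[C@@H:1]1[S:4][O:8][C:7](Cc2ccoc2)=[CH:6]1`. In one molecule C1 is doubly bonded to S4 and carries one hydrogen and an isopropyl group; S4 carries O8, and as drawn S4 has a positive formal charge and O8 a negative one. The other molecule has a carbon-carbon triple bond between C6 and C7. C6 stands at the end of the chain and bears one hydrogen, while C7 bears a methylene group that leads to a furan ring, joined there at a carbon that is not bonded to the ring oxygen. The two molecules join at both ends of the triple bond: C1 bonds to C6, and the new bond O8-C7 closes the ring. C1-S4 drops to a single bond, and C6-C7 drops to a double bond. The product has a new five-membered ring with no formal charges, in which S4 links C1 to O8 and C1 is now a stereocentre.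

This reaction's class has a card (a summary in numbers, counted over reactions of one class), which rests on 35 reactions of our own computing; each is, as drawn, a 1,3-dipolar cycloaddition of a sulfine (a thiocarbonyl oxide) to an alkyne; these reactions all pair a thiocarbonyl S-oxide with a terminal alkyne; of each the card counts the path that bonds the substituted carbon of the alkyne to the oxygen end of the dipole. A barrier counts from the separated molecules; all energies are electronic, at ωB97M-V/def2-TZVP//B3LYP-D3(BJ)/def2-SVP in the gas phase. Eight of ten barriers of the card lie between 18.5 kcal/mol and 23.1 kcal/mol; the median is 20.0 kcal/mol. As an estimate for a member left out, the median of the others has a mean absolute error of 1.4 kcal/mol; for 66% of the members it lies within two kcal/mol. Without this reaction in the count the card's median, its estimate, is 20.0 kcal/mol. Computed, this reaction's barrier comes to 19.8 kcal/mol. Among the card's barriers this one lies inside the span that holds eight of ten. The estimate missed by 0.2 kcal/mol, too high; that is smaller than the card's mean error of 1.4 kcal/mol. At the saddle point, for C1-C6 the card's middle eight tenths run from 2.11 Å to 2.25 Å, the card's estimate is 2.15 Å, the calculated length 2.15 Å; for O8-C7 the card's middle eight tenths run from 2.08 Å to 2.35 Å, the card's estimate is 2.25 Å, the calculated length 2.28 Å.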